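The labels that name the bonds to be made and broken stand in the reaction `[CH2:2]=[N+:5]=[N-:3].CN(Cc1ccccc1)[C:6]#[N:8]>>CN(Cc1ccccc1)[C:6]1=[N:8][N:3]=[N:5][CH2:2]1`. As drawn, from left to right, this step is a 1,3-dipolar cycloaddition of a diazo compound to a nitrile. The diazo compound `[CH2:2]=[N+:5]=[N-:3]` is diazomethane, a chain of three heavy atoms. C2, at one end, bears two hydrogen atoms and a double bond to N5. N5, the middle atom, carries a formal positive charge and is also double-bonded to N3. N3, at the other end, carries a formal negative charge and bears no further substituent. The nitrile `CN(Cc1ccccc1)[C:6]#[N:8]` is N-benzyl-N-methylcyanamide. Its cyano group consists of C6 and N8, joined by a triple bond. N8 has no other neighbour. C6 has one further neighbour, an unlabelled nitrogen atom, and this nitrogen also bears a methyl group and a benzyl group. Two bonds form: C2-C6 joins the methylene carbon to the cyano carbon, and N3-N8 joins the two end nitrogen atoms. No drawn bond breaks, and every atom of the two reactants stands in the product. C2-N5 drops to a single bond. C6-N8 drops to a double bond. N5-N3 is drawn as a double bond on both sides of the arrow. The formal charges on N5 and N3 have no counterpart in the product as drawn, which is neutral at every atom. What is new in the product `CN(Cc1ccccc1)[C:6]1=[N:8][N:3]=[N:5][CH2:2]1` is a five-membered ring of C2, C6, N8, N3 and N5. In this ring C2 bears its two hydrogen atoms, C6 bears the nitrogen with the methyl and benzyl groups, and the three ring nitrogen atoms bear no substituent. At the transition state the reacting atoms form a ring of five atoms. In this class two molecules meet at the saddle point; level, geometries and harmonic frequencies: B3LYP-D3(BJ)/def2-SVP; ideal gases, 298.15 K, 1 atm each; barriers count from the separated molecules. From electronic to Gibbs free energy a barrier adds three changes: zero-point energy, thermal enthalpy, and entropy times minus the temperature. This reaction's barrier: 17.3 kcal/mol in electronic energy, 31.2 kcal/mol in free energy; the correction is +13.9 kcal/mol. By itself the entropy term is +13.0 kcal/mol: two molecules that moved freely are one unit at the saddle point, and that motion is now vibration. 47 reactions of the class are counted: their median correction is +13.9 kcal/mol, and four of five run from +12.7 kcal/mol to +14.6 kcal/mol; here it lies inside that range. For a further reaction of the class: its electronic barrier plus 13.9 kcal/mol, margin 1.2 kcal/mol: enough in at least four of five counted reactions. Here: 17.3 kcal/mol plus 13.9 kcal/mol makes 31.2 kcal/mol, against 31.2 kcal/mol computed: 0.0 kcal/mol apart, inside the margin.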